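Which bonds change, and between which labelled atoms, when the two ketenes of this step combine? The step as drawn is `C[C:3](C)=[C:7]=O.CC[C:8](C)=[C:9]=O>>CC[C@@:8]1(C)[C:7](=O)[C:3](C)(C)[C:9]1=O`. The step drawn here, read from left to right, is a [2+2] cycloaddition of two ketenes to a cyclobutane-1,3-dione. Two methyl groups sit on C3 of one ketene, and C3 is double-bonded to C7, which carries a doubly bonded oxygen and no alkyl group. In the other ketene, C8 bears one methyl group and one ethyl group and is double-bonded to C9, which also carries a doubly bonded oxygen and no alkyl group. Two bonds form, each joining the two molecules. C3-C9 links an alkyl-bearing carbon to a carbonyl carbon, and C7-C8 makes the same kind of link in the opposite sense. C3-C7 drops to a single bond, and C8-C9 drops to a single bond. The product has a four-membered ring of C3, C7, C8 and C9, in which the carbonyl carbons C7 and C9 stand opposite each other. C3 and C8 also stand opposite each other, and each has four carbon neighbours.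

The geometries are those optimised in the gas phase, and a solvent model enters by single-point energies on them; all barriers rest on electronic energies from B3LYP-D3(BJ)/def2-SVP; as its zero a barrier has the separated molecules. This step has a barrier of 14.7 kcal/mol in the gas phase and one of 12.0 kcal/mol in a conductor-like polarizable continuum model of toluene, and the shift is -2.7 kcal/mol. Across the 51 steps counted in this class, the median of the shifts is -2.5 kcal/mol, and -3.5 kcal/mol to -1.7 kcal/mol is the span of eight in ten; this step does not belong to those counted and lies within that span. Turning to a further step of this class, the barrier in the gas phase less 2.5 kcal/mol serves as the estimate of the one in the conductor-like model of toluene, plus or minus 1.0 kcal/mol (so far does the span reach from its median); what the margin covers is the shift's spread among the counted steps, not a model's error. Worked through for this step, 14.7 kcal/mol less 2.5 kcal/mol equals 12.2 kcal/mol; in the conductor-like model of toluene the calculation finds 12.0 kcal/mol, and that leaves 0.2 kcal/mol, inside the margin; without the 2.5 kcal/mol of the rule the gap is 2.7 kcal/mol.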